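Reaction to work through: `N#C[C:1]#[CH:8].C[S:2][OH:4]>>C[S@@:2](/[CH:8]=[CH:1]/C#N)=[O:4]`.

C1-H4 and C8-S2 have to form and O4-H4 has to break, all in the same step: H4 leaves O4 and goes to C1, and S2 attaches to C8. The first partner is cyanoacetylene, a terminal alkyne; C8 is its end carbon and carries its own hydrogen, and C1 is the inner alkyne carbon and carries the cyano group. The second partner is methanesulfenic acid, where S2 carries a methyl group and O4, and O4 carries H4. The product is a sulfoxide: C1-C8 is a double bond in it, C1 bears the former H4 beside the cyano group, C8 bears S2 beside its own hydrogen, and S2 is a stereogenic sulfur with a double bond to O4.

43 reactions that we have computed ourselves make up a card (the numbers of one class's reactions, counted together) of this reaction's class: each is, as drawn, a syn addition of a sulfenic acid to an alkyne over five centres, giving the vinyl sulfoxide; without exception they pair a terminal alkyne with methanesulfenic acid or another sulfenic acid; of each the card counts the path that forms the new stereogenic double bond in the (E) form. From one of the card's reactions to the next the group on the triple bond and the group on the sulfur of a sulfenic acid change; nothing else that is drawn differs among them. A barrier counts from the separated molecules; all energies are electronic, at ωB97M-V/def2-TZVP//B3LYP-D3(BJ)/def2-SVP in the gas phase. The barriers on the card centre on a median of 14.5 kcal/mol and, for eight of ten, stay between 9.9 kcal/mol and 17.8 kcal/mol. Estimating each member by the median of all the others gives a mean absolute error of 2.6 kcal/mol, and 42% of the members come out within two kcal/mol. Left out in its turn, this reaction is given 14.6 kcal/mol. The barrier that the calculation finds for this reaction is 8.6 kcal/mol. Among the card's barriers this one lies under the lower end of the span that holds eight of ten. The estimate stands 6.0 kcal/mol too high, which is larger than the 2.6 kcal/mol that the card errs by on the mean. At the saddle point, C1-H4 spans 1.41 Å to 1.57 Å over the card's middle eight tenths, is estimated at 1.49 Å and calculated at 1.68 Å; C8-S2 spans 2.28 Å to 2.38 Å over the card's middle eight tenths, is estimated at 2.33 Å and calculated at 2.25 Å; O4-H4 spans 1.09 Å to 1.19 Å over the card's middle eight tenths, is estimated at 1.14 Å and calculated at 1.05 Å.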